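The question is which bonds change in the step `C[Si](C)(C)C[n:2]1[n:4][c:8](C)[o:6][c:9]1=O>>C[Si](C)(C)C[N-:2][N+:4]#[C:8]C.O=[C:9]=[O:6]`, and how its barrier stands within its class.

Two bonds have to be broken, C8-O6 and N2-C9, and no bond has to be made between atoms that are apart in the reactant. As drawn, from left to right, this step is a loss of carbon dioxide from a 1,3,4-oxadiazol-2(3H)-one to a nitrile imine.

The reactant is a five-membered ring of N2, N4, C8, O6 and C9. C9 lies between N2 and O6 and carries a carbonyl oxygen outside the ring. C8 lies between N4 and O6 and carries a methyl group. N2 carries a trimethylsilylmethyl group, attached through its methylene carbon, whose neighbouring silicon atom bears three methyl groups. Loss of the two bonds opens the ring and gives two molecules. One is carbon dioxide, made up of C9, O6 and the former carbonyl oxygen, and here C9-O6 rises to a double bond. The other is the nitrile imine, a chain of C8, N4 and N2 with the methyl group on C8 and the trimethylsilylmethyl group on N2. C8-N4, a double bond in the reactant, is drawn as a triple bond in this product. N4 bears a positive formal charge and N2 a negative one.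

Each barrier stands above the reactant at its lowest located minimum; the structures are the gas-phase ones throughout, and a solvent model is laid on them in single-point calculations; every barrier here is an electronic energy at B3LYP-D3(BJ)/def2-SVP. This step has a barrier of 49.6 kcal/mol in a conductor-like polarizable continuum model of acetonitrile and one of 50.1 kcal/mol in the SMD (solvation model based on density) continuum model of acetonitrile, and the shift is +0.5 kcal/mol. Across the 111 steps counted in this class, eight of ten shifts lie from +0.2 kcal/mol to +0.8 kcal/mol, around a median of +0.5 kcal/mol; this step is one of the counted; it lies within that span. If a further step of this class is in question, the class's rule gives that step's barrier in the SMD model of acetonitrile as the one in the conductor-like model of acetonitrile plus 0.5 kcal/mol, plus or minus 0.3 kcal/mol, the span's greatest distance from the median; the margin tells how well the one model's barrier can stand in for the other's, nothing on either model's accuracy; at 0.3 kcal/mol the margin is over half of the median's 0.5 kcal/mol: the rule says which way the barrier shifts rather than how far. Put to this step, the rule gives 49.6 kcal/mol plus 0.5 kcal/mol, or 50.1 kcal/mol: to the tenth the barrier computed in the SMD model of acetonitrile; had nothing been added, 0.5 kcal/mol would lie between the two.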